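`C[C@@:5]12[C@H](C=O)[C@@H](C(F)(F)F)[C@@H:2]([CH:1]=[N:8]1)[N:4]=[N:7]2>>C[C:5]1=[N:8][CH:1]=[CH:2][C@H](C(F)(F)F)[C@H]1C=O.[N:4]#[N:7]`

`CC[C@H]1[C@H](C=O)[C@@:5]2(C)[N:8]=[CH:1][C@@H:2]1[N:4]=[N:7]2>>CC[C@H]1[C@H](C=O)[C:5](C)=[N:8][CH:1]=[CH:2]1.[N:4]#[N:7]`

The two reactions shown share their class: either one, taken from left to right as drawn, is a retro-Diels-Alder loss of dinitrogen from the bridged adduct of an azine and an alkene or allene.

The single change between the two structures is one group: the trifluoromethyl member carries a trifluoromethyl group at the ring position where the ethyl member carries an ethyl group. The left-hand side of each reaction is one bridged bicyclic molecule. Its bridgeheads are C5, which bears a methyl group, and C2, and three bridges join them. In the first bridge, N7 and N4 are joined by a double bond. In the second, N8 and C1 are joined by a double bond. The third consists of two saturated carbons: the one bonded to C5 bears an aldehyde group, and the one bonded to C2 bears the changed group. The right-hand side of each reaction is dinitrogen and a six-membered ring that holds one nitrogen atom. In both reactions C5-N7 is lost and N4-C2 is lost. C5-N8 rises to a double bond, C2-C1 rises to a double bond, N7-N4 rises to a triple bond, and C1-N8 drops to a single bond. On the left-hand side, the changed group stands next to C2, on the carbon bonded to that bridgehead. On the right-hand side it stands on the same carbon, next to C2, which there carries the double bond to C1. That carbon is also bonded to the ring carbon bearing the aldehyde group, and this ring carbon is bonded to C5.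

Structures are not part of the comparison: reactants and products are those optimised at B3LYP-D3(BJ)/def2-SVP for both levels; two reaction energies within 1.0 kcal/mol of each other are too close to call; otherwise the more negative one is named as the lower; either member's reaction energy is a difference between the separate, relaxed molecules of the two sides: right-hand side less left-hand side; only the level changes; the reaction energies stay electronic and in the gas phase.

For the reaction energy at M06-2X/def2-TZVP the calculation returns -38.6 kcal/mol for the trifluoromethyl member and -36.1 kcal/mol for the ethyl member: a difference of 2.5 kcal/mol, and the trifluoromethyl member lies lower.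

At ωB97M-V/def2-TZVP the reaction energy of the trifluoromethyl member is -36.3 kcal/mol and that of the ethyl member -33.7 kcal/mol: a difference of 2.6 kcal/mol, and the trifluoromethyl member lies lower.

The difference, the ethyl member's reaction energy less the trifluoromethyl member's, is itself a reaction energy: that of a formal exchange, the ethyl member's reaction run forwards and the trifluoromethyl member's run backwards.

From M06-2X/def2-TZVP to ωB97M-V/def2-TZVP, +2.3 kcal/mol is the shift of the trifluoromethyl member's reaction energy and +2.4 kcal/mol that of the ethyl member's; the difference was +2.5 kcal/mol and becomes +2.6 kcal/mol: a change of 0.1 kcal/mol.

For this class the count runs over 416 pairs, which draw on 385 reactions: the median sizes are 2.0 kcal/mol for the shift of a reaction energy and 0.2 kcal/mol for the change of a difference; in eight pairs out of ten the change stays at 0.3 kcal/mol or less; of 201 pairs with a lower member at M06-2X/def2-TZVP, that member is still the lower at ωB97M-V/def2-TZVP in 183, the other one in none, and the call is too close in 18; the pairs counted for the class include this pair.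

Looking ahead to the next pair of this class, take the difference as it stands at M06-2X/def2-TZVP and use that value at ωB97M-V/def2-TZVP: eight pairs out of ten stay within 0.3 kcal/mol; of the 201 ranked pairs the ranking survives in 183; a difference changes by 0.2 kcal/mol in the median, a reaction energy on its own shifts by 2.0 kcal/mol: at least twice as much; whether either level is right in itself, these counts do not say.

Carried over unchanged, this pair's difference would be off by 0.1 kcal/mol, within the 0.3 kcal/mol allowed; and the trifluoromethyl member keeps the lower reaction energy from M06-2X/def2-TZVP to ωB97M-V/def2-TZVP.

How often such an estimate holds was counted on some computed cases of the class; for further cases it may hold less often.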